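Which of the four rival ring closures of `C/[CH:1]=[CH:3]/[CH:9]=[CH:5]/Cl` with `Fc1cccc([CH:4]=[O:6])c1` has the lowest barrier, and how do the four transition states compare?

Begin with the drawn structures. The diene is a chain of four carbons, C1, C3, C9 and C5, with one double bond between C1 and C3 and another between C9 and C5. C1 carries the methyl group and C5 carries the chlorine. The aldehyde brings its carbon C4, which carries the fluorinated benzene ring, and its oxygen O6. Two bonds form on each path, and the ends of the diene can meet the aldehyde in two ways.

One way is drawn for path 4 as `C/[CH:1]=[CH:3]/[CH:9]=[CH:5]/Cl.Fc1cccc([CH:4]=[O:6])c1>>C[C@@H:1]1[CH:3]=[CH:9][C@H:5](Cl)[C@@H:4](c2cccc(F)c2)[O:6]1`. On path 4 and path 3, C5-C4 forms and C1-O6 forms, and the carbon with the chlorine ends up bound to the carbon with the aromatic ring. Path 4 is exo and gives `C[C@@H]1C=C[C@H](Cl)[C@@H](c2cccc(F)c2)O1`; path 3 is endo and gives `C[C@@H]1C=C[C@H](Cl)[C@H](c2cccc(F)c2)O1`.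

The other way is drawn for path 1 as `C/[CH:1]=[CH:3]/[CH:9]=[CH:5]/Cl.Fc1cccc([CH:4]=[O:6])c1>>C[C@@H:1]1[CH:3]=[CH:9][C@H:5](Cl)[O:6][C@@H:4]1c1cccc(F)c1`. On path 1 and path 2, C1-C4 forms and C5-O6 forms, and the carbon with the chlorine ends up bound to the oxygen. Path 1 is endo and gives `C[C@@H:1]1[CH:3]=[CH:9][C@H:5](Cl)[O:6][C@@H:4]1c1cccc(F)c1`; path 2 is exo and gives `C[C@@H:1]1[CH:3]=[CH:9][C@H:5](Cl)[O:6][C@H:4]1c1cccc(F)c1`. Within each pair the same bonds form, and the two products differ in the configuration at C4.

Each product holds a ring of five carbons and one oxygen. The drawings also show what happens to the old bonds: C3-C9 rises to a double bond, C1-C3 drops to a single bond, C5-C9 drops to a single bond and C4-O6 drops to a single bond.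

How far have the new bonds come at each transition state? How high is each barrier? How do the two new bonds of a path stand against each other? And how do the products compare in energy?

In what follows, by bond order is meant the Wiberg bond order in the IAO basis, at B3LYP-D3(BJ)/def2-SVP. Start with path 4, the exo member of its pair. The optimised structure has C5-C4 at 2.15 Å and C1-O6 at 1.92 Å at the transition state of path 4 and a synchronicity of 0.98 at the transition state of path 4. On average the two forming bonds stand at 44% of their change in bond order at the transition state of path 4.

Its endo partner, path 3, comes next. Here the calculation has C5-C4 at 2.09 Å and C1-O6 at 1.93 Å at the transition state of path 3 and a synchronicity of 0.99 at the transition state of path 3. On average the two forming bonds stand at 45% of their change in bond order at the transition state of path 3.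

Now the other pair of bonds, with endo path 1. The optimised structure shows C1-C4 at 2.05 Å and C5-O6 at 1.93 Å at the transition state of path 1 and a synchronicity of 0.91 at the transition state of path 1. On average the two forming bonds stand at 43% of their change in bond order at the transition state of path 1.

Exo path 2 remains. Its computed structure has C1-C4 at 2.12 Å and C5-O6 at 1.91 Å at the transition state of path 2 and a synchronicity of 0.94 at the transition state of path 2. On average the two forming bonds stand at 43% of their change in bond order at the transition state of path 2.

Now the energies. Unless something else is named, an energy here is an electronic energy at ωB97M-V/def2-TZVP on geometries from B3LYP-D3(BJ)/def2-SVP in the gas phase and a barrier is counted from the separated molecules. All four barriers can then stand side by side: in rising order of the barrier in electronic energy above the separated molecules at ωB97M-V/def2-TZVP//B3LYP-D3(BJ)/def2-SVP in the gas phase: path 3, 21.3 kcal/mol; path 4, 23.7 kcal/mol, and path 1, 24.1 kcal/mol, about the same; path 2, 26.9 kcal/mol.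

The verdict within the pair that forms C5-C4 comes from the calculation: path 3 is favoured over path 4, of the paths computed. For that pair, the barrier in electronic energy above the separated molecules at ωB97M-V/def2-TZVP//B3LYP-D3(BJ)/def2-SVP in the gas phase of path 3 lies 2.4 kcal/mol below that of path 4. Set beside the endo member of the other pair, the barrier in electronic energy above the separated molecules at ωB97M-V/def2-TZVP//B3LYP-D3(BJ)/def2-SVP in the gas phase of path 3 lies 2.8 kcal/mol below that of path 1. Set beside its exo member, the barrier in electronic energy above the separated molecules at ωB97M-V/def2-TZVP//B3LYP-D3(BJ)/def2-SVP in the gas phase of path 3 lies 5.6 kcal/mol below that of path 2.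

What of the two new bonds within a single path? For the pair that forms C5-C4, at the transition state of path 4, C1-O6 and C5-C4 are about equally far along, and C5-C4 and C1-O6 are about equally far along at the transition state of path 3.

Where along the path does each transition state stand? The transition state is central in all four paths.

That leaves the four products. In rising order of the reaction energy in electronic energy between the separate, relaxed molecules of the two sides at ωB97M-V/def2-TZVP//B3LYP-D3(BJ)/def2-SVP in the gas phase: path 2, -28.2 kcal/mol; path 3, -25.5 kcal/mol, and path 4, -25.0 kcal/mol, about the same; path 1, -22.4 kcal/mol.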